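What has to be made and broken in `C/[CH:9]=[CH:6]/[CH:3]=[CH2:4].O=C1OCC[C:2]1=[CH2:7]>>C[C@H:9]1[CH:6]=[CH:3][CH2:4][CH2:7][C@@:2]12CCOC2=O`? Two new bonds have to be made, C4-C7 and C9-C2. C7-C2, C4-C3 and C6-C9 each drop to a single bond, and C3-C6 rises to a double bond. The step drawn here, read from left to right, is a Diels-Alder reaction.

What is there to calculate? The reacting atoms at the saddle point form a ring of six atoms, and the saddle point is exo. That saddle point and the minima on both sides were optimised at B3LYP-D3(BJ)/def2-SVP, and every other level here is a single point on those geometries. A barrier is always a barrier at some level, so a sceptic asks two things. What does a change of level do to the number, on unchanged structures? And what number stands at each level?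

One convention comes first: the level is B3LYP-D3(BJ)/def2-SVP in the gas phase, the energies are given in electronic energy and a barrier is counted from the separated molecules, unless something else is named.

The first level to examine differs in its basis set alone: from B3LYP-D3(BJ)/def2-SVP to B3LYP-D3(BJ)/6-31G(d)//B3LYP-D3(BJ)/def2-SVP the barrier, counted from the separated molecules, moves by 0.4 kcal/mol: the two values count as about the same; both barriers are in electronic energy in the gas phase. Three further levels share one basis set, and each needs its own check. With the first of them, from B3LYP-D3(BJ)/def2-SVP to PBE0-D3(BJ)/def2-TZVP//B3LYP-D3(BJ)/def2-SVP the barrier, counted from the separated molecules, rises by 1.2 kcal/mol; both barriers are in electronic energy in the gas phase. With the second, from B3LYP-D3(BJ)/def2-SVP to M06-2X/def2-TZVP//B3LYP-D3(BJ)/def2-SVP the barrier, counted from the separated molecules, rises by 6.1 kcal/mol; both barriers are in electronic energy in the gas phase. With the third, from B3LYP-D3(BJ)/def2-SVP to ωB97M-V/def2-TZVP//B3LYP-D3(BJ)/def2-SVP the barrier, counted from the separated molecules, rises by 7.5 kcal/mol; both barriers are in electronic energy in the gas phase. The remaining level has a basis set of its own: from B3LYP-D3(BJ)/def2-SVP to ωB97X-D/6-311+G(d,p)//B3LYP-D3(BJ)/def2-SVP the barrier, counted from the separated molecules, rises by 5.8 kcal/mol; both barriers are in electronic energy in the gas phase.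

What, then, are the barriers themselves? The starting point is a barrier that comes to 9.4 kcal/mol in electronic energy above the separated molecules at B3LYP-D3(BJ)/def2-SVP in the gas phase. The level with the other basis set gives a barrier that comes to 9.0 kcal/mol in electronic energy above the separated molecules at B3LYP-D3(BJ)/6-31G(d)//B3LYP-D3(BJ)/def2-SVP in the gas phase. The calculation then brings a barrier that comes to 10.6 kcal/mol in electronic energy above the separated molecules at PBE0-D3(BJ)/def2-TZVP//B3LYP-D3(BJ)/def2-SVP in the gas phase. Next stands a barrier that comes to 15.5 kcal/mol in electronic energy above the separated molecules at M06-2X/def2-TZVP//B3LYP-D3(BJ)/def2-SVP in the gas phase. The third level of that group yields a barrier that comes to 16.9 kcal/mol in electronic energy above the separated molecules at ωB97M-V/def2-TZVP//B3LYP-D3(BJ)/def2-SVP in the gas phase. The remaining level has a barrier that comes to 15.2 kcal/mol in electronic energy above the separated molecules at ωB97X-D/6-311+G(d,p)//B3LYP-D3(BJ)/def2-SVP in the gas phase.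

And how do the two ends of the path stand to each other, level by level? The pair differing in basis set alone come first, with a reaction energy of -43.9 kcal/mol in electronic energy between the separate, relaxed molecules of the two sides at B3LYP-D3(BJ)/def2-SVP in the gas phase and a reaction energy of -43.5 kcal/mol in electronic energy between the separate, relaxed molecules of the two sides at B3LYP-D3(BJ)/6-31G(d)//B3LYP-D3(BJ)/def2-SVP in the gas phase. The levels sharing a basis set carry a reaction energy of -47.4 kcal/mol in electronic energy between the separate, relaxed molecules of the two sides at PBE0-D3(BJ)/def2-TZVP//B3LYP-D3(BJ)/def2-SVP in the gas phase, a reaction energy of -44.0 kcal/mol in electronic energy between the separate, relaxed molecules of the two sides at M06-2X/def2-TZVP//B3LYP-D3(BJ)/def2-SVP in the gas phase and a reaction energy of -46.1 kcal/mol in electronic energy between the separate, relaxed molecules of the two sides at ωB97M-V/def2-TZVP//B3LYP-D3(BJ)/def2-SVP in the gas phase. The remaining level has a reaction energy of -47.4 kcal/mol in electronic energy between the separate, relaxed molecules of the two sides at ωB97X-D/6-311+G(d,p)//B3LYP-D3(BJ)/def2-SVP in the gas phase.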